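`C[C:1](=[CH2:9])[CH-:4][N+:2](c1ccc(C#N)cc1)=[CH2:8]>>C[C:1]1=[CH:4][N:2](c2ccc(C#N)cc2)[CH2:8][CH2:9]1`

`C[C:1](=[CH2:9])[CH-:4][N+:2](C(F)(F)F)=[CH2:8]>>C[C:1]1=[CH:4][N:2](C(F)(F)F)[CH2:8][CH2:9]1`

One class holds both reactions shown: taken from left to right as drawn, either one is a 1,5-electrocyclisation of a C-vinyl azomethine ylide.

One swap separates the two structures: the 4-cyanophenyl member carries a 4-cyanophenyl ring on N2, and the trifluoromethyl member carries a trifluoromethyl group on that same atom. Left-hand side, both members: an open chain running C9, C1, C4, N2, C8, with a methylene end at C9, another at C8, and a methyl group on C1. Formal charges there: minus on C4, plus on N2. Right-hand side, both members: a five-membered ring of C1, C4, N2, C8 and C9, with no formal charges. The new bond on the right is C8-C9, and it closes the ring between the two chain ends. C1-C4 rises to a double bond. N2-C8 drops to a single bond. C1-C9 drops to a single bond. Position of the swapped group, same on each side: directly on N2, an atom whose bonds change, and next to neither C8 nor C4 by more than that one atom. In the 4-cyanophenyl member, a ring carbon is what touches N2; the cyano group stands para to that carbon, further off.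

The structures of reactants and products were optimised once, at B3LYP-D3(BJ)/def2-SVP, and both levels use them; either member's reaction energy is a difference between the reactant and the product, each at its lowest located minimum: right-hand side less left-hand side; a difference of 1.0 kcal/mol or less is too close to call; above that, the lower reaction energy is the more negative or less positive one; the four reaction energies are electronic energies, computed for the gas phase.

The reaction energies at B3LYP/def2-SVP are -49.8 kcal/mol (the 4-cyanophenyl member) and -52.8 kcal/mol (the trifluoromethyl member); the difference comes to 3.0 kcal/mol, and the lower value belongs to the trifluoromethyl member.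

The 4-cyanophenyl member has a reaction energy of -49.7 kcal/mol at B3LYP-D3(BJ)/def2-SVP, the trifluoromethyl member one of -52.9 kcal/mol: a difference of 3.2 kcal/mol, and the trifluoromethyl member lies lower.

The difference, the trifluoromethyl member's reaction energy less the 4-cyanophenyl member's, is what a formal exchange would cost or give: the trifluoromethyl member's reaction forwards together with the 4-cyanophenyl member's backwards.

As the level changes, the 4-cyanophenyl member's reaction energy shifts by +0.1 kcal/mol, the trifluoromethyl member's by -0.1 kcal/mol; with its sign, the difference is -3.0 kcal/mol before and -3.2 kcal/mol after the change, 0.2 kcal/mol apart.

Within the class (154 counted pairs from 112 reactions), 0.2 kcal/mol is the median size of a difference's change, 0.6 kcal/mol that of a reaction energy's shift; in eight pairs out of ten the change is 0.8 kcal/mol or less; of 129 pairs with a lower member at B3LYP/def2-SVP, that member is still the lower at B3LYP-D3(BJ)/def2-SVP in 126, the other one in none, and the call is too close in 3; this pair is one of the pairs counted for the class.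

If a pair is a new one of this class, the difference at B3LYP/def2-SVP is kept as the estimate at B3LYP-D3(BJ)/def2-SVP, with 0.8 kcal/mol either way covering eight cases out of ten; of the 129 ranked pairs the ranking survives in 126; for a single reaction energy the median shift is 0.6 kcal/mol: at least twice a difference's 0.2 kcal/mol; agreement between the two settings is counted; the accuracy of either level is a separate matter.

Held against that rule, this pair's difference changes by 0.2 kcal/mol, within the rule's 0.8 kcal/mol; the trifluoromethyl member stays the lower member, at B3LYP/def2-SVP and at B3LYP-D3(BJ)/def2-SVP.

How often such an estimate holds was counted on some computed cases of the class; for further cases it may hold less often.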